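`O=[C:3]([CH:6]=[N+:5]=[N-:4])[CH2:7]c1ncco1`

Imagine a forecaster who sees only the structures. Its first thought would be that dinitrogen should leave C6 while C7 shifts from C3 to C6 in a single motion. The step drawn here, read from left to right, is a Wolff rearrangement.

Look at what you have been given. On the left stands `[N-:4]=[N+:5]=[CH:6][C:3](=O)[CH2:7]c1ncco1`. C3 carries the oxygen, C6 carries the diazo unit, N5 and then N4, and C7 is a methylene group between C3 and the ring. That ring has five members. On the right stand `[N:4]#[N:5]` and `O=[C:3]=[CH:6][CH2:7]c1ncco1`. So what has to change? C7-C6 forms, C7-C3 breaks and C6-N5 breaks, and C3-C6 rises to a double bond and N5-N4 to a triple bond.

Which of these changes should cost the energy? The forecaster reasoned that the loss of dinitrogen would be the easy part. It argued that the carbon-nitrogen bond would already be weak and that the leaving molecule would be very stable. The shift of C7 was expected to be the demanding part, with a saturated carbon bridging C3 and C6. Could the ring help? The forecaster reasoned that the ring on C7 would be electron-poor and would do little to lower the barrier. It thought the carbonyl oxygen would assist by feeding electron density toward C6. The forecaster concluded that the shift of C7 should decide the height of the barrier.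

And what would the transition state look like? The forecaster pictured the carbon-nitrogen bond well stretched and C7 only starting to move. It expected C7-C3 to be stretched a little from a normal single bond and C7-C6 to be still long. It reasoned that the heavy migrating group would lag behind the departing nitrogen, so the transition state should lie early.

You now have a forecast in hand, and each item can be held against a number. Start with the energies. Barriers are counted from the reactant at its lowest located minimum; unless something else is named they are given in electronic energy, in the gas phase, at ωB97M-V/def2-TZVP//B3LYP-D3(BJ)/def2-SVP. For the step as a whole you get a reaction energy in electronic energy between the separate, relaxed molecules of the two sides at ωB97M-V/def2-TZVP//B3LYP-D3(BJ)/def2-SVP in the gas phase that comes to -32.2 kcal/mol. How high is the climb on the way there? With the saddle point and the minima on both sides kept as optimised at B3LYP-D3(BJ)/def2-SVP, the barrier in electronic energy above the reactant at its lowest located minimum in the gas phase comes to 45.8 kcal/mol at B3LYP-D3(BJ)/def2-SVP, 42.3 kcal/mol at B3LYP/6-31G(d), 50.9 kcal/mol at PBE0-D3(BJ)/def2-SVP, 39.9 kcal/mol at ωB97X-D/6-311+G(d,p) and 35.4 kcal/mol at ωB97M-V/def2-TZVP. The blind forecast of 27.0 kcal/mol for the barrier in electronic energy above the reactant at its lowest located minimum at ωB97M-V/def2-TZVP//B3LYP-D3(BJ)/def2-SVP in the gas phase came out 8.4 kcal/mol too low.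

Now the geometry, one bond at a time. Start with the bond from C7 to C3, where the calculation has C7-C3 at 1.54 Å at the reactant end of the path and C7-C3 at 1.64 Å at the transition state. The forecast of 1.62 Å for C7-C3 came out 0.02 Å too short, which counts as a hit. Next comes the new bond, with C7-C6 at 1.52 Å at the product end of the path and C7-C6 at 2.23 Å at the transition state. The forecast of 2.15 Å for C7-C6 came out 0.08 Å too short, which counts as a hit. And the bond to nitrogen? Here the optimised structures have C6-N5 at 1.31 Å at the reactant end of the path and C6-N5 at 2.16 Å at the transition state.

Lengths alone leave the shape of the step open, so turn to the electrons. Charges are IAO charges and bond orders are Wiberg bond orders in the IAO basis, at B3LYP-D3(BJ)/def2-SVP. The three bonds that form or break show a bond order of 0.18 for C7-C6 at the transition state, a bond order of 0.74 for C7-C3 and a bond order of 0.23 for C6-N5. Beside them stand a bond order of 1.37 for C3-C6 and a bond order of 2.95 for N5-N4. The charge on N5 comes as 0.26 e on N5 at the reactant end of the path and 0.05 e on N5 at the transition state. Its neighbour has -0.30 e on C6 at the reactant end of the path and -0.23 e on C6 at the transition state.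

How far has each bond travelled? C7-C6 has covered 18% of the way to its product bond order, and C7-C3 has covered 21% of the way to its product bond order. C6-N5 has covered 83% of the way to its product bond order. Which bond moves ahead of the others? Along the path C6-N5 changes before C7-C6, and along the path C6-N5 changes before C7-C3. On average the three forming and breaking bonds stand at 40% of their change in bond order at the transition state. The blind forecast that the transition state would be early does not hold: the transition state is central.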